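Read from the drawn structure, `N=[C:6]=[CH:4]/[CH:5]=[CH:1]/N` is an open chain. An amino group sits on C1. C1 is double-bonded to C5, C5 is single-bonded to C4, and C4 is double-bonded to C6. C6 bears a second double bond, to an imine nitrogen that carries one hydrogen.

Which bonds must change to reach `[H]/N=[C:6]1\[CH:4]=[CH:5][CH:1]1N`? C1 and C6 are the two ends of the carbon chain, and C1-C6 forms. C1-C5 drops to a single bond. C5-C4 rises to a double bond. C4-C6 drops to a single bond. The double bond from C6 to nitrogen stays as drawn, now outside the ring, and the amino group stays on C1. The product ring, as drawn, holds four carbon atoms.

What shape does the saddle point have? The reacting atoms C1, C5, C4 and C6 form a ring of four atoms there. The saddle point and the minima on both sides were optimised at B3LYP-D3(BJ)/def2-SVP, and each of the other levels is a single point on those structures.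

How high is the barrier of this ring closure, and how does its value differ among the levels applied? A convention comes before any energy: barriers are counted from the minimum at the reactant end of the path; unless something else is named they are given in electronic energy, in the gas phase, at B3LYP-D3(BJ)/def2-SVP.

For the closure of the chain, with the saddle point and the minima on both sides kept as optimised at B3LYP-D3(BJ)/def2-SVP, the barrier in electronic energy above the minimum at the reactant end of the path in the gas phase comes to 31.4 kcal/mol at B3LYP-D3(BJ)/def2-SVP, 32.1 kcal/mol at B3LYP/def2-SVP and 32.5 kcal/mol at M06-2X/def2-TZVP.

Where does the product minimum lie against the reactant minimum? The geometry's own level yields a reaction energy in electronic energy between the minima at the two ends of the path at B3LYP-D3(BJ)/def2-SVP in the gas phase that comes to 6.6 kcal/mol. The single points that come next yield a reaction energy in electronic energy between the minima at the two ends of the path at B3LYP/def2-SVP//B3LYP-D3(BJ)/def2-SVP in the gas phase that comes to 7.3 kcal/mol. The third level has a reaction energy in electronic energy between the minima at the two ends of the path at M06-2X/def2-TZVP//B3LYP-D3(BJ)/def2-SVP in the gas phase that comes to 4.5 kcal/mol.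

How do the barriers stand against that of the geometry's own level? Taking the levels in the same order, set against B3LYP-D3(BJ)/def2-SVP, B3LYP/def2-SVP//B3LYP-D3(BJ)/def2-SVP moves the barrier, counted from the minimum at the reactant end of the path, by 0.7 kcal/mol, which counts as about the same, both in electronic energy in the gas phase. For the remaining level, set against B3LYP-D3(BJ)/def2-SVP, M06-2X/def2-TZVP//B3LYP-D3(BJ)/def2-SVP raises the barrier, counted from the minimum at the reactant end of the path, by 1.1 kcal/mol, both in electronic energy in the gas phase.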